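`C[C:9](=[CH2:4])[C:3](F)=[CH2:7].Fc1c(F)c(F)c(C[CH:1]=[O:2])c(F)c1F`

Let me look at what is drawn. C3 carries a fluorine, and C9 carries a methyl group. C1 is the aldehyde carbon, and a methylene links it to a pentafluorophenyl ring. O2 is the aldehyde oxygen. C4 and C7 are the two methylene ends of the diene.

Here is the step: `C[C:9](=[CH2:4])[C:3](F)=[CH2:7].Fc1c(F)c(F)c(C[CH:1]=[O:2])c(F)c1F>>C[C:9]1=[C:3](F)[CH2:7][O:2][C@@H:1](Cc2c(F)c(F)c(F)c(F)c2F)[CH2:4]1`.

The step drawn here, read from left to right, is a hetero-Diels-Alder reaction of a diene with a heterodienophile.

I read the changes off the drawing. Two bonds form: C4-C1 and C7-O2. C1-O2 drops to a single bond. C4-C9 and C3-C7 each drop to a single bond. C9-C3 rises to a double bond. The product ring has six atoms. The path I follow is exo.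

How high should the climb be? The forecaster reasoned that a carbonyl is a poor dienophile toward a plain hydrocarbon diene. The forecaster judged that the ring would lower the aldehyde's acceptor orbital a little by induction. The forecaster expected the fluorine and the methyl to cancel roughly. Nothing should ease the climb with no catalyst present.

What about the energy released? The forecaster reasoned that two pi bonds become two sigma bonds, so it expected a clearly exothermic step. It expected less release than in an all-carbon cycloaddition because a strong carbonyl pi bond would be given up.

Now I need a number, and I fix the convention. The setting, unless another is named: electronic energy, ωB97M-V/def2-TZVP//B3LYP-D3(BJ)/def2-SVP, the gas phase, with a barrier measured from the separated molecules. For this saddle point the calculation finds a 28.7 kcal/mol barrier at ωB97M-V/def2-TZVP//B3LYP-D3(BJ)/def2-SVP in the gas phase, in electronic energy, above the separated molecules. The blind forecast of 30.0 kcal/mol for the barrier in electronic energy above the separated molecules at ωB97M-V/def2-TZVP//B3LYP-D3(BJ)/def2-SVP in the gas phase turned out 1.3 kcal/mol too high, which counts as a hit.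

I keep the structures and change the method. Level after level on the same structures (the saddle point and the minima on both sides, from B3LYP-D3(BJ)/def2-SVP), the barrier in electronic energy above the separated molecules in the gas phase reads 22.4 kcal/mol at B3LYP-D3(BJ)/def2-SVP, 27.9 kcal/mol at M06-2X/6-311+G(d,p), 29.3 kcal/mol at M06-2X/def2-TZVP, 28.0 kcal/mol at ωB97X-D/6-311+G(d,p) and 28.7 kcal/mol at ωB97M-V/def2-TZVP.

I take the shifts one at a time. Set against B3LYP-D3(BJ)/def2-SVP, M06-2X/6-311+G(d,p)//B3LYP-D3(BJ)/def2-SVP raises the barrier, counted from the separated molecules, by 5.5 kcal/mol; both barriers are in electronic energy in the gas phase. The other basis set comes next. Set against B3LYP-D3(BJ)/def2-SVP, M06-2X/def2-TZVP//B3LYP-D3(BJ)/def2-SVP raises the barrier, counted from the separated molecules, by 6.9 kcal/mol; both barriers are in electronic energy in the gas phase. One method remains. Set against B3LYP-D3(BJ)/def2-SVP, ωB97X-D/6-311+G(d,p)//B3LYP-D3(BJ)/def2-SVP raises the barrier, counted from the separated molecules, by 5.6 kcal/mol; both barriers are in electronic energy in the gas phase.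

Solvent comes last, and I check three continuum treatments. I begin with this one: at B3LYP-D3(BJ)/def2-SVP, in electronic energy, the SMD (solvation model based on density) continuum model of acetonitrile in place of the gas phase moves the barrier, counted from the separated molecules, by 0.5 kcal/mol: the two values count as about the same. On to the second. At B3LYP-D3(BJ)/def2-SVP, in electronic energy, a conductor-like polarizable continuum model of toluene in place of the gas phase moves the barrier, counted from the separated molecules, by 0.6 kcal/mol: the two values count as about the same. The third closes the check. At B3LYP-D3(BJ)/def2-SVP, in electronic energy, the SMD (solvation model based on density) continuum model of toluene in place of the gas phase moves the barrier, counted from the separated molecules, by 0.3 kcal/mol: the two values count as about the same.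

Now I ask where the step leads. The path shows a -21.6 kcal/mol reaction energy at ωB97M-V/def2-TZVP//B3LYP-D3(BJ)/def2-SVP in the gas phase, in electronic energy, between the minima at the two ends of the path. The path also shows a -19.7 kcal/mol reaction energy at B3LYP-D3(BJ)/def2-SVP in the gas phase, in electronic energy, between the minima at the two ends of the path. The step shows a -28.3 kcal/mol reaction energy at ωB97M-V/def2-TZVP//B3LYP-D3(BJ)/def2-SVP in the gas phase, in electronic energy, between the separate, relaxed molecules of the two sides. The blind forecast of -16.0 kcal/mol for the reaction energy in electronic energy between the separate, relaxed molecules of the two sides at ωB97M-V/def2-TZVP//B3LYP-D3(BJ)/def2-SVP in the gas phase turned out 12.3 kcal/mol too high.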